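`[BH3-:6][NH3+:4].CCC/[CH:2]=[N:1]/C`

The imine carbon C2 carries a propyl chain and one hydrogen, and the imine nitrogen N1 carries a methyl group. In the other molecule, boron B6 sits directly on nitrogen N4, and each of these two atoms carries three hydrogens. H6 is one of the hydrogens on B6, and H4 is one of those on N4. Partner A is `[BH3-:6][NH3+:4]`, which bears H6, N4, B6 and H4, and partner B is `CCC/[CH:2]=[N:1]/C`, which bears N1 and C2. H6 has to travel from boron to carbon, and H4 has to travel from one nitrogen to the other. That means H4-N1 and H6-C2 form, H4-N4 and B6-H6 break, and C2-N1 drops to a single bond. To follow these bonds, the bond orders are of Wiberg's kind, in the IAO basis and the charges are IAO charges, at B3LYP-D3(BJ)/def2-SVP.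

The forecaster reasoned that the negatively charged boron should release its hydride readily to the imine carbon. It reasoned that the proton should only need to follow once negative character had built up on N1. The forecaster expected the two transfers to reinforce each other, and it reasoned that this should keep the barrier down. The forecaster expected hydride transfer to lead. By the transition state, B6-H6 should have moved further in bond order than H6-C2. The forecaster pictured B6-H6 stretched at that point and the new H6-C2 still long.

What does the saddle point look like? Along the path the bonds change in one stage. The optimised structure has H4-N1 at 1.29 Å and H6-C2 at 1.64 Å and H4-N4 at 1.29 Å and B6-H6 at 1.33 Å at the transition state. Boron's hydrogen begins with B6-H6 at 1.23 Å at the reactant end of the path. The blind forecast of 1.38 Å for B6-H6 at the transition state came out 0.05 Å too long, which counts as a hit. On the carbon end, the forecast of 1.45 Å for H6-C2 came out 0.19 Å too short. The finished bond comes to H6-C2 at 1.12 Å at the product end of the path.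

How far has each bond moved? B6-H6 has made 31% of its change in bond order at the transition state, and H6-C2 has made 28% of its change in bond order. The blind forecast that B6-H6 would be further along than H6-C2 at the transition state does not hold: B6-H6 and H6-C2 are about equally far along at the transition state. For the moving H4, at the transition state, H4-N4 and H4-N1 are about equally far along. Read as plain bond orders at this point, the bond order of H4-N4 at the transition state, 0.46, is smaller than that of B6-H6, 0.67. On average the four forming and breaking bonds stand at 36% of their change in bond order at the transition state, and the transition state is early. Both of the hydride's bonds lag behind that average, so the forecast that hydride transfer would lead does not hold.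

Which partner gives electrons? Partner B has given up 0.03 e of charge at the transition state, and partner A has taken up 0.03 e of charge at the transition state.

For the energies from here on, energies are given in electronic energy at ωB97X-D/def2-TZVP//B3LYP-D3(BJ)/def2-SVP in the gas phase, unless something else is named, and a barrier is counted from the separated molecules. What does it cost to bend each partner into shape? The electronic distortion energy of partner B at B3LYP-D3(BJ)/def2-SVP in the gas phase, 10.1 kcal/mol, is smaller than that of partner A, 31.0 kcal/mol. Set against that stands an electronic interaction energy of -35.7 kcal/mol between the two distorted partners at the transition state at B3LYP-D3(BJ)/def2-SVP in the gas phase.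

How high is the climb for the whole step? The calculation gives a barrier of 10.3 kcal/mol in electronic energy above the separated molecules at ωB97X-D/def2-TZVP//B3LYP-D3(BJ)/def2-SVP in the gas phase. The blind forecast of 22.0 kcal/mol for the barrier in electronic energy above the separated molecules at ωB97X-D/def2-TZVP//B3LYP-D3(BJ)/def2-SVP in the gas phase came out 11.7 kcal/mol too high. The step ends with a reaction energy in electronic energy between the separate, relaxed molecules of the two sides at ωB97X-D/def2-TZVP//B3LYP-D3(BJ)/def2-SVP in the gas phase that comes to -28.0 kcal/mol.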